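Let us start with the left-hand molecule, `CC(=O)[C:7]#[N+:3][S-:5]`. An acetyl group sits on C7, and C7 is drawn triply bonded to N3. N3 carries a formal positive charge, and S5, the terminal atom of that chain, carries a formal negative charge. Its partner is `C[N:8]=[CH2:2]`: C2 is a methylene end doubly bonded to N8, and N8 bears a methyl group. On the right of the board we write `CC(=O)[C:7]1=[N:3][S:5][N:8](C)[CH2:2]1`, a five-membered ring of C7, N3, S5, N8 and C2. The acetyl group stays on C7 and the methyl group stays on N8. Two bonds form: C7-C2 joins the carbon bearing the acetyl group to the methylene end, and S5-N8 joins the sulfur to the nitrogen bearing the methyl group. In the ring, C7-N3 is drawn double and C2-N8 is drawn single.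

As drawn, from left to right, this step is a 1,3-dipolar cycloaddition of a nitrile sulfide to an imine. This way round is one of two ways in which these two partners could add; calculation alone does not settle which way such partners take in an experiment.

So what do we want to know about this step? How high does the saddle point stand above the two separated molecules? How does that number shift when we keep the geometries and change the level of theory? What does a continuum solvent do to it? And where does the path end?

Before we write any energy, we fix our convention: unless something else is named, an energy here is an electronic energy at ωB97M-V/def2-TZVP on geometries from B3LYP-D3(BJ)/def2-SVP in the gas phase and a barrier is counted from the separated molecules. The saddle point between these structures carries a barrier of 12.3 kcal/mol in electronic energy above the separated molecules at ωB97M-V/def2-TZVP//B3LYP-D3(BJ)/def2-SVP in the gas phase.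

We hold the geometries still and put the levels side by side: the barrier in electronic energy above the separated molecules in the gas phase, always with the saddle point and the minima on both sides as optimised at B3LYP-D3(BJ)/def2-SVP, comes to 6.5 kcal/mol at B3LYP-D3(BJ)/def2-SVP, 13.5 kcal/mol at B3LYP/6-31G(d), 13.1 kcal/mol at M06-2X/def2-TZVP, 13.5 kcal/mol at ωB97X-D/def2-TZVP and 12.3 kcal/mol at ωB97M-V/def2-TZVP. Our reference for the shifts is the level that supplied the geometries. Against that reference, in electronic energy in the gas phase, the change from B3LYP-D3(BJ)/def2-SVP to B3LYP/6-31G(d)//B3LYP-D3(BJ)/def2-SVP raises the barrier, counted from the separated molecules, by 7.0 kcal/mol. Next on the board, in electronic energy in the gas phase, the change from B3LYP-D3(BJ)/def2-SVP to M06-2X/def2-TZVP//B3LYP-D3(BJ)/def2-SVP raises the barrier, counted from the separated molecules, by 6.6 kcal/mol. For the third comparison, in electronic energy in the gas phase, the change from B3LYP-D3(BJ)/def2-SVP to ωB97X-D/def2-TZVP//B3LYP-D3(BJ)/def2-SVP raises the barrier, counted from the separated molecules, by 7.0 kcal/mol.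

We put solvent on the board at the end, with acetonitrile ahead of toluene. In the opening case, going from the gas phase to a conductor-like polarizable continuum model of acetonitrile at B3LYP-D3(BJ)/def2-SVP, in electronic energy, raises the barrier, counted from the separated molecules, by 1.7 kcal/mol. With the second acetonitrile model, going from the gas phase to the SMD (solvation model based on density) continuum model of acetonitrile at B3LYP-D3(BJ)/def2-SVP, in electronic energy, raises the barrier, counted from the separated molecules, by 1.7 kcal/mol. Toluene comes next, and going from the gas phase to a conductor-like polarizable continuum model of toluene at B3LYP-D3(BJ)/def2-SVP, in electronic energy, moves the barrier, counted from the separated molecules, by 0.9 kcal/mol: the two values count as about the same. With its second model, going from the gas phase to the SMD (solvation model based on density) continuum model of toluene at B3LYP-D3(BJ)/def2-SVP, in electronic energy, raises the barrier, counted from the separated molecules, by 1.3 kcal/mol.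

That leaves the question of where the step leads. The path shows a reaction energy of -30.4 kcal/mol in electronic energy between the minima at the two ends of the path at B3LYP-D3(BJ)/def2-SVP in the gas phase. The step has a reaction energy of -43.1 kcal/mol in electronic energy between the minima at the two ends of the path at ωB97M-V/def2-TZVP//B3LYP-D3(BJ)/def2-SVP in the gas phase.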